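What has to be known about `C(N1CCN(CC1)CC)c1[c:5](O)[cH:8][cH:3]c2cc(-c3nc4ccccc4s3)c(=O)oc21.F[C:4](F)F>>C1CN(CCN1CC1[C:5](O)[C@H:8]([CH:3]=c2c=1oc(c(c2)-c1sc2c(cccc2)n1)=O)[C:4](F)(F)F)CC`? The forecaster thought of a strongly electrophilic radical that would seek the electron-rich positions of a ring. It reasoned that the three fluorines made the radical reactive and electron-poor. It reasoned that the hydroxyl group on C5 would donate electron density and activate the neighbouring C8. The forecaster assumed that the lactone and benzothiazole portion would remove some density and, mistakenly, that it would also offer delocalisation for the developing radical; its alkene joins the ring meta to C8, so the radical cannot spread that way to the carbonyl or the benzothiazole. The forecaster concluded that the step would release energy despite the lost aromatic character of the ring. From this the forecaster expected an early transition state, with little distortion of the ring and a long forming bond. Polar charge transfer from the ring to the radical should lower the barrier, and dispersion attraction to this large substrate should lower it further. The forecaster reasoned that a purely electronic energy carried no entropy penalty. The barrier should sit slightly below that of a plain arene.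

What does the drawing itself fix? In the substrate C8 carries a hydrogen and stands between C3 and C5, and C5 bears the hydroxyl group. C4 is the radical carbon of the trifluoromethyl group. In the product C8 carries that group and keeps its hydrogen, and C8-C4 is the one new bond. The drawing shows an addition of a small carbon radical to a ring carbon of a six-membered aromatic ring.

Before any figure is trusted, its origin has to be known. A neural network potential named OrbMol v2 produced geometries and energies. The measure is gas-phase electronic energy, from the isolated molecules.

What separates the two sides of the drawing in energy? The calculation arrives at a reaction energy of -21.9 kcal/mol, between the separated, relaxed molecules of the two sides. And how large is the barrier? This step has a barrier of 3.1 kcal/mol. The blind guess of 1.5 kcal/mol for the barrier proved 1.6 kcal/mol too low. The barrier comes from one starting conformer.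

Next comes the geometry: what do the ring bonds at C8 look like in the three pictures? Take the ring bond to C5: the optimised structures show a C5-C8 length of 1.40 Å at the start of the path, C5-C8 at 1.43 Å in the transition state and C5-C8 at 1.51 Å at the path's product end. The other ring bond at C8 shows C8-C3 at 1.37 Å at the path's reactant end, C8-C3 at 1.40 Å at the saddle and C8-C3 at 1.50 Å at the end of the path. What of the new bond itself? The computed geometry has C8-C4 measuring 1.54 Å at the path's end and C8-C4 at 2.17 Å at the saddle. The forecast of 2.35 Å for C8-C4 lay 0.18 Å too long. The potential mimics ωB97M-V in def2-TZVPD. The energy of the separated reactants was raised by four tenths of a kcal/mol, a shift fitted to DFT on like steps.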